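In `N#CC[C:8]#[N+:3][S-:5].C[C:2](c1cccnc1)=[CH2:1]>>C[C@:2]1(c2cccnc2)[C:8](CC#N)=[N:3][S:5][CH2:1]1`, C8 carries a cyanomethyl group and stands at one end of a chain whose other end is S5, with N3 between them. C2 of the alkene carries a methyl group and a pyridine ring, while C1 is a bare methylene end. Two bonds form, C8-C2 and S5-C1. C8-N3 drops to a double bond and C2-C1 drops to a single bond. The drawn product `C[C@@]1(c2cccnc2)CSN=C1CC#N` has a five-membered ring. The step drawn here, read from left to right, is a 1,3-dipolar cycloaddition of a nitrile sulfide to an alkene.

The forecaster reasoned that a small frontier-orbital gap between dipole and alkene should keep the intrinsic barrier low. It expected some cost from bringing C8 onto a carbon that bears methyl and aryl groups and from twisting the aryl ring out of conjugation. The forecaster judged the barrier to be the balance of those two effects. For the reaction energy the forecaster reasoned that trading two pi bonds for two sigma bonds should release much energy. It expected the fragile nitrile sulfide to become an ordinary cyclic sulfenimine. It expected the lost conjugation of alkene and pyridine ring and the new quaternary centre at C2 to take back part of that gain.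

Any figure for this saddle point needs its convention named: unless something else is named, an energy here is an electronic energy at ωB97M-V/def2-TZVP on geometries from B3LYP-D3(BJ)/def2-SVP in the gas phase, and a barrier is counted from the separated molecules. The calculation gives a 5.7 kcal/mol barrier in electronic energy above the separated molecules at ωB97M-V/def2-TZVP//B3LYP-D3(BJ)/def2-SVP in the gas phase. The blind forecast of 13.0 kcal/mol for the barrier in electronic energy above the separated molecules at ωB97M-V/def2-TZVP//B3LYP-D3(BJ)/def2-SVP in the gas phase lies 7.3 kcal/mol over the calculated value.

The same saddle point can be quoted in other kinds of energy. Next on the ladder comes a 6.8 kcal/mol barrier in electronic energy with zero-point energy above the separated molecules at ωB97M-V/def2-TZVP//B3LYP-D3(BJ)/def2-SVP in the gas phase. Enthalpy follows, with a 6.2 kcal/mol barrier in enthalpy above the separated molecules at ωB97M-V/def2-TZVP//B3LYP-D3(BJ)/def2-SVP in the gas phase. Free energy comes next, with a 20.7 kcal/mol barrier in free energy (harmonic, 1 atm) above the separated molecules at ωB97M-V/def2-TZVP//B3LYP-D3(BJ)/def2-SVP in the gas phase. A separate treatment of the low modes yields a 21.2 kcal/mol barrier in free energy (low modes after Grimme, 1 atm) above the separated molecules at ωB97M-V/def2-TZVP//B3LYP-D3(BJ)/def2-SVP in the gas phase.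

The standard state of a free energy for a dissolved species is the reference concentration at which that species is counted, here a molar one in place of a pressure. On that footing the saddle point stands at an 18.8 kcal/mol barrier in free energy (harmonic, 1 M) above the separated molecules at ωB97M-V/def2-TZVP//B3LYP-D3(BJ)/def2-SVP in the gas phase. The low-mode counterpart is a 19.3 kcal/mol barrier in free energy (low modes after Grimme, 1 M) above the separated molecules at ωB97M-V/def2-TZVP//B3LYP-D3(BJ)/def2-SVP in the gas phase.

So far every count began at the separated molecules. The reactant end of the path is a minimum and a starting point of its own. From there the calculation reports a 15.6 kcal/mol barrier in electronic energy above the complex of the two partners at ωB97M-V/def2-TZVP//B3LYP-D3(BJ)/def2-SVP in the gas phase. The same minimum gives a 19.3 kcal/mol barrier in free energy (harmonic, 1 M) above the complex of the two partners at ωB97M-V/def2-TZVP//B3LYP-D3(BJ)/def2-SVP in the gas phase. Counted from the complex of the two partners the barrier in electronic energy at B3LYP-D3(BJ)/def2-SVP in the gas phase is 12.3 kcal/mol higher than counted from the separated molecules. One caution: in a basis of this size each partner borrows the other's basis functions once the two are close, which lowers the complex and the transition state by a few kcal/mol against the separated molecules (basis-set superposition).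

The path ends at the product. The step shows a reaction energy of -45.5 kcal/mol in electronic energy between the minima at the two ends of the path at ωB97M-V/def2-TZVP//B3LYP-D3(BJ)/def2-SVP in the gas phase. It also has a reaction energy of -34.4 kcal/mol in electronic energy between the minima at the two ends of the path at B3LYP-D3(BJ)/def2-SVP in the gas phase. The two sides have a reaction energy of -55.6 kcal/mol in electronic energy between the separate, relaxed molecules of the two sides at ωB97M-V/def2-TZVP//B3LYP-D3(BJ)/def2-SVP in the gas phase. The blind forecast of -40.0 kcal/mol for the reaction energy in electronic energy between the separate, relaxed molecules of the two sides at ωB97M-V/def2-TZVP//B3LYP-D3(BJ)/def2-SVP in the gas phase lies 15.6 kcal/mol over the calculated value.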